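Which bonds have to be made and broken when `C[CH2:4][OH:6].CC[C:9](C(F)(F)F)=[O:1]>>C[CH:4]=[O:6].CC[C@H:9](C(F)(F)F)[OH:1]` runs from left to right?

As drawn, from left to right, this step is an uncatalysed transfer of two hydrogens from an alcohol to a carbonyl group.

Two bonds form, H4-C9 and H6-O1, and two break, H4-C4 and O6-H6. The alcohol is ethanol, `C[CH2:4][OH:6]`. Its carbon C4 carries a methyl group, the oxygen O6, the hydrogen H4 and one further hydrogen, and O6 carries H6. The other molecule is a ketone, `CC[C:9](=[O:1])C(F)(F)F`. Its carbonyl carbon C9 bears an ethyl group and a trifluoromethyl group and is double-bonded to O1. H4 passes from carbon to carbon, from C4 to C9. H6 passes from oxygen to oxygen, from O6 to O1. C4-O6 rises to a double bond. The two-carbon product is acetaldehyde, `C[CH:4]=[O:6]`, with C4 holding the methyl group, O6 and the further hydrogen. C9-O1 drops to a single bond. The four-carbon product is an alcohol, `CC[C@@H:9]([OH:1])C(F)(F)F`, in which C9 holds the ethyl group, the trifluoromethyl group, the former H4 and O1, and O1 holds the former H6. That alcohol is drawn with one defined configuration at C9.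

The structures are the gas-phase ones throughout, and a solvent model is laid on them in single-point calculations; one level serves throughout, B3LYP-D3(BJ)/def2-SVP, and the energies are electronic; each barrier stands above the separated molecules. In a conductor-like polarizable continuum model of acetonitrile this step's barrier is 19.5 kcal/mol; in the SMD (solvation model based on density) continuum model of acetonitrile it is 18.7 kcal/mol: the change of model shifts the barrier by -0.8 kcal/mol. Looking at all 249 counted steps of this class, the same change of model shifts the barrier by -0.8 kcal/mol in the median, and by -1.0 kcal/mol to -0.5 kcal/mol in eight of ten; this step is one of the counted; it lies within that span. When a further step of the class is taken up, the estimate of the barrier in the SMD model of acetonitrile is the value in the conductor-like model of acetonitrile less 0.8 kcal/mol; the margin that goes with the estimate is 0.3 kcal/mol, the farthest that the span runs from its median; the margin speaks of the shift alone and leaves open whether either model is right. Put to this step, the rule gives 19.5 kcal/mol less 0.8 kcal/mol, or 18.7 kcal/mol: to the tenth the barrier computed in the SMD model of acetonitrile; the barrier in the conductor-like model of acetonitrile, left as it is, lies 0.8 kcal/mol from the value computed in the SMD model of acetonitrile. On the same geometries the more reliable ωB97M-V/def2-TZVP puts this step's gas-phase barrier 9.1 kcal/mol higher than B3LYP-D3(BJ)/def2-SVP does.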